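Begin with the groups on and next to the reacting atoms, and read them off this drawing: `c1coc(C[C:5](=[O+:1][O-:6])[CH2:9]c2ncco2)n1>>c1coc(C/[C:5]([O:1][OH:6])=[CH:9]\c2ncco2)n1`. The step drawn here, read from left to right, is a 1,4-shift of a hydrogen from the syn alkyl group of a carbonyl oxide to its end oxygen. What does C5 carry? You have here the carbon of the carbonyl oxide, doubly bonded to O1, and O1 is singly bonded to O6, the end oxygen. O1 bears a formal positive charge and O6 a formal negative one. C5 has two further bonds, each to a methylene carbon, and you see these two arms drawn alike. Each methylene carbon carries an oxazole, a five-membered ring with one oxygen and one nitrogen, linked through the ring carbon that stands between those two heteroatoms. Which arm reacts? The one through C9, which holds two hydrogens, H9 among them, and has its oxazole ring directly attached. Now the bonds. H9-C9 breaks and H9-O6 forms. C9-C5 rises to a double bond, and C5-O1 drops to a single bond. What is new in the product? C5 now bears a hydroperoxide group, made of O1, O6 and H9, and a carbon-carbon double bond joins it to C9, which bears one hydrogen and its oxazole ring; the formal charges are gone. Counted from the reactant at its lowest located minimum: electronic energies, gas phase, geometries from B3LYP-D3(BJ)/def2-SVP throughout. The barrier of this step: 14.9 kcal/mol at M06-2X/def2-TZVP; 14.0 kcal/mol at ωB97M-V/def2-TZVP; the move, -0.9 kcal/mol. In its class the 63 steps computed alike have a median move of -1.0 kcal/mol; between -1.2 kcal/mol and -0.7 kcal/mol fall eight of ten moves: this step lies inside that span. For a next step computed alike expect the barrier at ωB97M-V/def2-TZVP within 0.3 kcal/mol of its barrier at M06-2X/def2-TZVP plus the class's median: for eight of ten or more of the counted steps the allowance was enough. If nothing is added, this step's barrier at M06-2X/def2-TZVP is 0.9 kcal/mol off the one at ωB97M-V/def2-TZVP; after the median is added the sum, 13.9 kcal/mol, stands 0.1 kcal/mol away, within the allowance. This step belongs to the 63 steps counted.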